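The reactant `FC(F)C1=CCN=NC1` is a six-membered ring. With its atoms labelled, it reads `FC(F)[C:3]1=[CH:2][CH2:6][N:5]=[N:1][CH2:7]1`. Two neighbouring ring atoms, N1 and N5, are nitrogens joined by a double bond, and each of them is bonded to a methylene carbon: N5 to C6, N1 to C7. The remaining two ring atoms, C2 and C3, are joined by a carbon-carbon double bond. C2 carries one hydrogen and is bonded to C6. C3 carries the difluoromethyl group and is bonded to C7. That group is the only substituent on the ring, and it stands next to C7 and two bonds away from C6, so the two methylene carbons differ in their surroundings as drawn.

The products are the diene `[CH2:6]=[CH:2][C:3](=[CH2:7])C(F)F` and `[N:5]#[N:1]`, the nitrogen molecule. Comparing the drawings gives the list of changes. C6-N5 and C7-N1 break. C6-C2 and C3-C7 each rise to a double bond. C2-C3 drops to a single bond. N1-N5 rises to a triple bond. C6 and C7 become the two methylene ends of the diene, and the difluoromethyl group stays on C3.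

Several things remain open. How high is the barrier to losing the nitrogen molecule? Where along the path does the transition state lie? Do C6-N5 and C7-N1 change together or one after the other? Does the path pass through an intermediate on its way to the products?

Barriers are counted from the minimum at the reactant end of the path; unless something else is named they are given in electronic energy, in the gas phase, at B3LYP-D3(BJ)/def2-SVP. In the same way, by bond order is meant the Wiberg bond order in the IAO basis.

Near the reactant end of the path, the atoms to look at are the two carbon-nitrogen pairs of the ring. 4% into the stretch of the path in which the bonds change, the electronic energy at B3LYP-D3(BJ)/def2-SVP in the gas phase stands at 3.2 kcal/mol above the minimum at the reactant end of the path; C6-N5 is 1.60 Å long (bond order 0.87), C7-N1 is 1.58 Å long (0.88).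

Next comes the summit of the path. The climb to the transition state amounts to a barrier of 10.0 kcal/mol in electronic energy above the minimum at the reactant end of the path at B3LYP-D3(BJ)/def2-SVP in the gas phase. Beside it stands a barrier of 13.0 kcal/mol in electronic energy above the minimum at the reactant end of the path at ωB97M-V/def2-TZVP//B3LYP-D3(BJ)/def2-SVP in the gas phase.

The position of that summit is the next matter. In the calculation, the transition state comes at 28% of the stretch of the path in which the bonds change. Judged by how far the bond changes have come, the transition state is early.

The two carbon-nitrogen bonds can now be compared at the summit. There, C6-N5 and C7-N1 are about equally far along at the transition state. Each bond also has its own midpoint on the path: C6-N5 is half changed at 34% of the stretch of the path in which the bonds change, and C7-N1 is half changed at 36% of that stretch.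

What lies between the summit and the products? The computed profile answers this plainly: the path has a single stage.

The product end holds the diene and the nitrogen molecule, and the same two carbon-nitrogen distances are the ones to read there. 96% into the stretch of the path in which the bonds change, the electronic energy at B3LYP-D3(BJ)/def2-SVP in the gas phase stands at 19.6 kcal/mol below the minimum at the reactant end of the path; C6-N5 is 2.52 Å long (bond order 0.05), C7-N1 is 2.50 Å long (0.06).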